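Which bonds have to be made and broken in `C[O:4][C:9][CH2:1]c1cccc(C(F)(F)F)c1>>C[O:4]/[CH:9]=[CH:1]/c1cccc(C(F)(F)F)c1`? The step drawn here, read from left to right, is a 1,2-shift of hydrogen in a singlet carbene. You can read them off the labels: H1-C9 forms and H1-C1 breaks, as H1 passes from C1 to its neighbour C9. What do you have on the left? The reactant, `C[O:4][C:9][CH2:1]c1cccc(C(F)(F)F)c1`, is a carbene. Its carbene carbon C9 carries two bonds, one to O4 and one to C1, and it holds no hydrogen. O4 bears a methyl group, which completes a methoxy group on C9. C1 is a methylene carbon: it holds H1, one further hydrogen and an aryl ring, and that ring has a trifluoromethyl group in the meta position. And what do you have on the right? The product, `C[O:4]/[CH:9]=[CH:1]/c1cccc(C(F)(F)F)c1`, is an enol ether. C9 holds the former H1, O4 and C1, and C1-C9 rises to a double bond. C1 holds one hydrogen beside the aryl ring. As drawn, the methoxy group and the aryl ring stand trans across that double bond.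

The two levels differ in how the energy is computed, not in the structures: the geometries are those of B3LYP-D3(BJ)/def2-SVP; all energies are electronic energies in the gas phase; reaction energies are differences between the reactant and the product, each at its lowest located minimum. This step's reaction energy is -55.2 kcal/mol at B3LYP-D3(BJ)/def2-SVP and -49.5 kcal/mol at ωB97M-V/def2-TZVP; the shift is +5.7 kcal/mol. Among the 117 steps counted for this class, the shift has a median of +3.7 kcal/mol, eight of ten from +2.6 kcal/mol to +5.4 kcal/mol; this step is among those counted and lies over that span. As to a further step of the class, the reaction energy at ωB97M-V/def2-TZVP is estimated as the one at B3LYP-D3(BJ)/def2-SVP plus 3.7 kcal/mol, with a margin of 1.7 kcal/mol, as far as that span reaches from the median; it is the shift's spread that the margin measures: how near either level comes to the true value is another matter. For this step the rule yields -55.2 kcal/mol plus 3.7 kcal/mol, that is -51.5 kcal/mol, against -49.5 kcal/mol at ωB97M-V/def2-TZVP, a gap of 2.0 kcal/mol, outside the margin.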